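`[CH:3]#[N+:9][CH2-:1].C[C:6]#[C:2]c1ccccc1Cl>>C[C:6]1=[C:2](c2ccccc2Cl)[CH:3]=[N:9][CH2:1]1`

`C[C:3]#[N+:9][CH2-:1].C[C:6]#[C:2]c1ccccc1Cl>>C[C:3]1=[N:9][CH2:1][C:6](C)=[C:2]1c1ccccc1Cl`

Taken from left to right as drawn, the one reaction is a 1,3-dipolar cycloaddition of a nitrile ylide to an alkyne and so is the other.

The hydrogen member and the methyl member start from the same alkyne, with a methyl group on C6 and a chlorophenyl ring on C2. Its partner on the left-hand side is the nitrile ylide, a chain of three heavy atoms in the hydrogen member's core and in the methyl member's core alike: C3 is triple-bonded to N9, N9 carries the positive charge, and C1, the methylene end on N9, carries the negative charge. On the right-hand side of each reaction stands one uncharged molecule with a five-membered ring. Two new bonds close that ring: C3-C2 and C1-C6. No link between two atoms is gone. The alkyne's triple bond, C2-C6, is drawn as a double bond in the ring, and the ylide's carbon-nitrogen triple bond is drawn as a double bond there too. The one group that changes stands on C3: a hydrogen in the hydrogen member, a methyl group in the methyl member. On the left-hand side it sits on the end carbon of the ylide; on the right-hand side it sits on the ring carbon between N9 and C2. On both sides it stands directly on an atom whose bonds change.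

A reaction energy is, for both members, the difference between the separate, relaxed molecules of the two sides, left-hand side subtracted from right-hand side; lower means further towards the negative; at 1.0 kcal/mol or less apart, two reaction energies are too close to call; the four numbers rest on the structures optimised in the gas phase; only the medium changes; the reaction energies stay electronic and at B3LYP-D3(BJ)/def2-SVP. The hydrogen member's reaction energy in the gas phase amounts to -89.4 kcal/mol, the methyl member's to -91.2 kcal/mol; the methyl member's reaction energy is the lower of the two, by 1.8 kcal/mol. In a conductor-like polarizable continuum model of toluene, -88.9 kcal/mol is computed as the reaction energy of the hydrogen member, -90.8 kcal/mol as that of the methyl member; the methyl member's reaction energy is the lower of the two, by 1.9 kcal/mol. The difference, the methyl member's reaction energy less the hydrogen member's, is what a formal exchange would cost or give: the methyl member's reaction forwards together with the hydrogen member's backwards. As the medium changes, the hydrogen member's reaction energy shifts by +0.5 kcal/mol, the methyl member's by +0.4 kcal/mol; the difference reads -1.8 kcal/mol in the gas phase and -1.9 kcal/mol in the conductor-like model of toluene and so changes by 0.1 kcal/mol. The count for this class covers 175 pairs built from 187 reactions: signs aside, the median is 0.6 kcal/mol for a reaction energy's shift and 0.2 kcal/mol for a difference's change, and 0.3 kcal/mol bounds the change in eight pairs out of ten; a lower member is named in the gas phase in 99 pairs; in the conductor-like model of toluene that member stays lower in 93, gives way in none, and the call is too close in 6; that count includes this pair. Given a further pair from this class, the difference in the gas phase serves as the estimate in the conductor-like model of toluene, to within 0.3 kcal/mol eight times out of ten; in 93 of the 99 ranked pairs the lower member stays the same; single reaction energies are shifted at least twice as much, 0.6 kcal/mol against 0.2 kcal/mol in the median; what is measured is the change of medium, not the error of the continuum model. The rule, applied to this pair, misses by 0.1 kcal/mol, within the 0.3 kcal/mol allowed; the methyl member stays the lower member, in the gas phase and in the conductor-like model of toluene.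

How often such an estimate holds was counted on some computed cases of the class; for further cases it may hold less often.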